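How high is the barrier of the step `CC[N+:3](=[CH2:4])[O-:1].CC[CH:9]=[C:8](C)C>>CC[N:3]1[CH2:4][C:8](C)(C)[C@H:9](CC)[O:1]1` at each level of theory applied to one set of optimised structures, and how far apart do those barriers lie?

In `CC[N+:3](=[CH2:4])[O-:1]` the nitrogen N3 carries an ethyl group, the oxygen O1 and a doubly bonded carbon C4, and that carbon is a plain methylene end with two hydrogens. N3 bears the formal positive charge and O1 the formal negative one. In `CC[CH:9]=[C:8](C)C` the two alkene carbons differ: C8 carries two methyl groups and no hydrogen, while C9 carries one ethyl group and one hydrogen. The product `CC[N:3]1[CH2:4][C:8](C)(C)[C@H:9](CC)[O:1]1` has a five-membered ring of O1, N3, C4, C8 and C9, so two bonds form, C4-C8 and O1-C9. The methylene end thus joins the carbon with the two methyl groups, and the oxygen joins the carbon with the ethyl group. C4-N3 drops to a single bond, and so does C8-C9.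

As drawn, from left to right, this step is a 1,3-dipolar cycloaddition of a nitrone to an alkene.

The saddle point of this step is of the exo kind, with ethyl as the reference group, and there the reacting atoms form a ring of five atoms. It and the minima on both sides were optimised at B3LYP-D3(BJ)/def2-SVP in the gas phase; each remaining level in this answer is a single-point calculation on those structures.

How high does the saddle point stand above the separated molecules at the level of the geometry? What becomes of that number when the basis set changes, and what when the functional changes too? What reaction energy goes with each level?

Here the level is B3LYP-D3(BJ)/def2-SVP in the gas phase, energies are told in electronic energy and a barrier is measured from the separated molecules, save where something else is named. The calculation gives an 8.5 kcal/mol barrier at B3LYP-D3(BJ)/def2-SVP in the gas phase, in electronic energy, above the separated molecules. For the whole step it finds a reaction energy of -31.2 kcal/mol at B3LYP-D3(BJ)/def2-SVP in the gas phase, in electronic energy, between the separate, relaxed molecules of the two sides.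

The next level keeps the functional and changes the basis set. Its single points yield a 9.0 kcal/mol barrier at B3LYP-D3(BJ)/6-31G(d)//B3LYP-D3(BJ)/def2-SVP in the gas phase, in electronic energy, above the separated molecules. For the step as a whole they deliver a reaction energy of -32.0 kcal/mol at B3LYP-D3(BJ)/6-31G(d)//B3LYP-D3(BJ)/def2-SVP in the gas phase, in electronic energy, between the separate, relaxed molecules of the two sides. Set against B3LYP-D3(BJ)/def2-SVP, B3LYP-D3(BJ)/6-31G(d)//B3LYP-D3(BJ)/def2-SVP moves the barrier, counted from the separated molecules, by 0.5 kcal/mol: the two values count as about the same; both barriers are in electronic energy in the gas phase.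

Now the basis set changes once again, and the functional stays. The saddle point here comes out with a 14.1 kcal/mol barrier at B3LYP-D3(BJ)/def2-TZVP//B3LYP-D3(BJ)/def2-SVP in the gas phase, in electronic energy, above the separated molecules. The two ends of the step stand at a reaction energy of -23.7 kcal/mol at B3LYP-D3(BJ)/def2-TZVP//B3LYP-D3(BJ)/def2-SVP in the gas phase, in electronic energy, between the separate, relaxed molecules of the two sides. Set against B3LYP-D3(BJ)/def2-SVP, B3LYP-D3(BJ)/def2-TZVP//B3LYP-D3(BJ)/def2-SVP raises the barrier, counted from the separated molecules, by 5.6 kcal/mol; both barriers are in electronic energy in the gas phase.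

The last level puts a different functional on that basis set. It arrives at a 15.0 kcal/mol barrier at M06-2X/def2-TZVP//B3LYP-D3(BJ)/def2-SVP in the gas phase, in electronic energy, above the separated molecules. For the step as a whole it arrives at a reaction energy of -34.0 kcal/mol at M06-2X/def2-TZVP//B3LYP-D3(BJ)/def2-SVP in the gas phase, in electronic energy, between the separate, relaxed molecules of the two sides. Set against B3LYP-D3(BJ)/def2-SVP, M06-2X/def2-TZVP//B3LYP-D3(BJ)/def2-SVP raises the barrier, counted from the separated molecules, by 6.5 kcal/mol; both barriers are in electronic energy in the gas phase.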